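`COB(OC)[C:1]1=[CH:6][C@@H:4]2[C:7](C)=[CH:11][C@H:2]1[C:5](=O)[O:10]2`

What does swapping the group on C1 do to the loss of carbon dioxide from this bicyclic lactone?

The single change is that group on C1. The dimethoxyboryl member starts from `COB(OC)[C:1]1=[CH:6][C@H:4]2[O:10][C:5](=O)[C@@H:2]1[CH:11]=[C:7]2C`, the tert-butyl member from `C[C:7]1=[CH:11][C@@H:2]2[C:5](=O)[O:10][C@H:4]1[CH:6]=[C:1]2C(C)(C)C`, and everything else in the two molecules is drawn alike, down to the methyl group on C7, except that the two bicyclic cores are drawn as mirror images, which makes no difference to the comparison. Let us read the step off the labelled structures. For the dimethoxyboryl member it is `COB(OC)[C:1]1=[CH:6][C@@H:4]2[C:7](C)=[CH:11][C@H:2]1[C:5](=O)[O:10]2>>COB(OC)[c:1]1[cH:2][cH:11][c:7](C)[cH:4][cH:6]1.O=[C:5]=[O:10]`, and the tert-butyl member has the same labels. The six carbons C1, C2, C11, C7, C4 and C6 form a ring, and the ester group C5 and O10 bridges C2 and C4.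

Two bonds break, C2-C5 and C4-O10, and C5 and O10 leave as carbon dioxide. Around the ring, C2-C1, C2-C11, C4-C6 and C7-C4 gain double-bond character as the ring becomes a benzene ring, and in the departing bridge C5-O10 goes from a single to a double bond.

Now place the group. C1 is in neither breaking bond. It is joined directly to C2, one end of C2-C5, and C6 stands between it and C4, one end of C4-O10. That leaves three questions. How high is the barrier in each member? Does the change reach C2-C5, the bond beside it? Does it reach C4-O10?

Start with the energies. Unless something else is named, an energy here is an electronic energy at ωB97M-V/def2-TZVP on geometries from B3LYP-D3(BJ)/def2-SVP in the gas phase, and a barrier is counted from the reactant at its lowest located minimum. From the tert-butyl member to the dimethoxyboryl member the barrier in electronic energy above the reactant at its lowest located minimum at ωB97M-V/def2-TZVP//B3LYP-D3(BJ)/def2-SVP in the gas phase goes up by 1.7 kcal/mol, from 19.7 kcal/mol to 21.4 kcal/mol.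

Take the transition states next. Charges are IAO charges and bond orders are Wiberg bond orders in the IAO basis, at B3LYP-D3(BJ)/def2-SVP. Along the reaction path, the transition state is early in both members.

The bond beside the changed group is C2-C5, so set it against C4-O10 in each member. With the dimethoxyboryl group on C1, the calculation has this answer: at the transition state of the dimethoxyboryl member, C2-C5 is less advanced than C4-O10. And with the tert-butyl group on C1? C4-O10 is further along than C2-C5 at the transition state of the tert-butyl member.

Now look at the two breaking bonds as a pair and at the atoms C2, C4, O10 and C5. Side by side, the two members are about the same in the mean share of their change in bond order that the two breaking bonds have made, the charge on C2, the charge on C4, the charge on O10, the charge on C5 and the synchronicity, all at the transition state.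

Both members end in carbon dioxide and a benzene ring, `COB(OC)c1ccc(C)cc1` for the dimethoxyboryl member and `Cc1ccc(C(C)(C)C)cc1` for the tert-butyl member. Where does each step end in energy? The reaction energy in electronic energy between the separate, relaxed molecules of the two sides at ωB97M-V/def2-TZVP//B3LYP-D3(BJ)/def2-SVP in the gas phase for the tert-butyl member, -38.4 kcal/mol, is higher than that for the dimethoxyboryl member, -39.7 kcal/mol.

A second pair of barriers stands beside the first: the barrier in electronic energy above the reactant at its lowest located minimum at B3LYP-D3(BJ)/def2-SVP in the gas phase for the tert-butyl member, 14.7 kcal/mol, is lower than that for the dimethoxyboryl member, 16.8 kcal/mol.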